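In the carbonyl oxide `C[C:6](C)=[O+:7][O-:9]`, C6 carries two methyl groups and is drawn with a double bond to O7. O7 bears a formal positive charge and is joined to O9, a terminal oxygen with a formal negative charge. In the alcohol `CC(C)(C)[OH:3]`, O3 carries H3 and a carbon that holds three methyl groups. These two molecules appear on the product side as the single molecule `CC(C)(C)[O:3][C:6](C)(C)[O:7][OH:9]`. As drawn, from left to right, this step is an addition of the O-H bond of a single water or alcohol molecule across a carbonyl oxide, computed in the gas phase. On the product side C6-O3 and O9-H3 are new, and O3-H3 is gone: H3 has passed from O3 to O9. O3 now links C6 to the carbon with the three methyl groups. C6-O7 drops to a single bond, and the product is drawn with no formal charge on O7 or O9. C6 carries four single bonds in the product, to its two methyl groups, to O3 and to O7. O7 stands between C6 and O9, and O9 ends the chain with the former H3 as its only other partner. Reaction energies are differences between the separate, relaxed molecules of the two sides; the geometries come from B3LYP-D3(BJ)/def2-SVP and stay the same at both levels; the comparison is of electronic energies in the gas phase. This step's reaction energy reads -30.9 kcal/mol at B3LYP/def2-SVP and -38.2 kcal/mol at B3LYP-D3(BJ)/def2-SVP, a shift of -7.3 kcal/mol. In this class, with 95 steps counted, the shift has a median of -4.5 kcal/mol, eight of ten from -6.9 kcal/mol to -2.8 kcal/mol; among those counted, this step lies under that span. With a further step of this class in hand, take 4.5 kcal/mol off its reaction energy at B3LYP/def2-SVP to estimate the one at B3LYP-D3(BJ)/def2-SVP, with a margin of 2.4 kcal/mol, as far as that span reaches from the median; it is the shift's spread that the margin measures: how near either level comes to the true value is another matter. For this step the rule yields -30.9 kcal/mol less 4.5 kcal/mol, that is -35.4 kcal/mol; the value computed at B3LYP-D3(BJ)/def2-SVP is -38.2 kcal/mol, a gap of 2.8 kcal/mol, outside the margin.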